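Question: in `O=C(C(F)(F)F)/[CH:9]=[CH:3]/[O:7][CH2:2][CH:1]=[CH2:5]>>O=C(C(F)(F)F)[C@@H:9]([CH2:5][CH:1]=[CH2:2])[CH:3]=[O:7]`, of the ether oxygen and the five carbon atoms that react with it, whose charge changes most on the way to the transition state?

Answer: as drawn, `O=C(C(F)(F)F)/[CH:9]=[CH:3]/[O:7][CH2:2][CH:1]=[CH2:5]` is an allyl vinyl ether whose vinyl part carries a trifluoroacetyl group, and `O=C(C(F)(F)F)[C@@H:9]([CH2:5][CH:1]=[CH2:2])[CH:3]=[O:7]` is an aldehyde with the allyl group on the carbon next to both carbonyl groups. C9-C5 forms and O7-C2 breaks, within a chair-shaped ring of six reacting atoms.

Atom by atom, the IAO charge, at B3LYP-D3(BJ)/def2-SVP, in e at the reactant end of the path, then at the transition state, then at the product end: C9 -0.28, -0.25, -0.20; C3 0.14, 0.18, 0.27; O7 -0.29, -0.40, -0.34; C2 -0.04, -0.11, -0.28; C1 -0.14, -0.16, -0.13; C5 -0.27, -0.19, -0.23.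

O7 is the ether oxygen of the drawing, set between the vinyl carbon C3 and the allylic methylene carbon C2, and among the labelled atoms O7 has become more negative by 0.11 e on the way to the transition state, more than any other.

Once more in the order reactant end of the path, transition state, product end, the bonds that change have these Wiberg orders (IAO basis, at B3LYP-D3(BJ)/def2-SVP): C9-C5 0.00, 0.26, 0.94; O7-C2 0.91, 0.37, 0.00; C3-O7 1.16, 1.48, 1.96; C2-C1 1.03, 1.40, 1.97; C9-C3 1.66, 1.38, 0.95; C1-C5 1.97, 1.55, 1.03.

O7-C2 is the bond from the ether oxygen to the allylic methylene group, and C9-C5 joins the vinyl carbon next to the trifluoroacetyl group to the terminal methylene carbon of the allyl group. In the calculation, of the bonds that form or break, O7-C2, which breaks, has come furthest at the transition state, 59% of its change in bond order, and C9-C5, which forms, least, 28%.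

Over the bonds that form or break (C9-C5 and O7-C2), and not over those that only change their order, the synchronicity at the transition state comes to 0.64; at 1 all of them would have gone through the same share of their change in bond order.

The transition state has a single imaginary frequency of 374i cm-1; of the stretching of the two forming and breaking bonds in that mode O7-C2 makes up the largest share, 59%.

Added up over the changing bonds that end at one atom, the Wiberg orders at the reactant end of the path, at the transition state and at the product end come to: O7 (O7-C2 and C3-O7): 2.07, 1.85, 1.96, lowest at the transition state.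

For this rearrangement of the allyl group from the ether oxygen to carbon, the calculation gives a 34.2 kcal/mol barrier in electronic energy above the reactant at its lowest located minimum at ωB97M-V/def2-TZVP//B3LYP-D3(BJ)/def2-SVP in the gas phase.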